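The bonds that have to be made and broken in `C[CH:3](C[CH:8]=[CH2:2])[CH:1](N)[NH2:7]>>C[CH:3]1C[CH:8]1[CH3:2].[H]/[N:7]=[CH:1]\N` can be read off the labels. C2-H7 and C8-C3 are the new bonds, while H7-N7 and C3-C1 are lost. C1-N7 rises to a double bond, and C8-C2 drops to a single bond.

What do the drawn structures say about the atoms involved? In the reactant, C3 carries a methyl group and is joined through a methylene carbon to C8, and C8 is double-bonded to C2. C1 carries an amino group besides N7. In the first product, C8-C3 closes a three-membered ring whose third atom is that methylene carbon, and C2 has become a methyl group. The second product keeps the amino group on C1.

Where does the calculation locate the change? At the saddle point of this step the reacting atoms form a ring of six atoms: H7, N7, C1, C3, C8 and C2. That saddle point and the minima on both sides were optimised at B3LYP-D3(BJ)/def2-SVP, and every other level here is a single point on those geometries.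

How high is the saddle point at the level of the geometries, and how do the two ends of the path compare? Unless something else is named, an energy here is an electronic energy at B3LYP-D3(BJ)/def2-SVP in the gas phase, and a barrier is counted from the minimum at the reactant end of the path. The calculation finds a barrier in electronic energy above the minimum at the reactant end of the path at B3LYP-D3(BJ)/def2-SVP in the gas phase that comes to 66.0 kcal/mol. Beside it stands a reaction energy in electronic energy between the minima at the two ends of the path at B3LYP-D3(BJ)/def2-SVP in the gas phase that comes to 4.6 kcal/mol.

What does B3LYP/def2-SVP make of the same structures? Its single points give a barrier in electronic energy above the minimum at the reactant end of the path at B3LYP/def2-SVP//B3LYP-D3(BJ)/def2-SVP in the gas phase that comes to 66.0 kcal/mol. For the ends of the path they give a reaction energy in electronic energy between the minima at the two ends of the path at B3LYP/def2-SVP//B3LYP-D3(BJ)/def2-SVP in the gas phase that comes to 1.3 kcal/mol. Set against B3LYP-D3(BJ)/def2-SVP, B3LYP/def2-SVP//B3LYP-D3(BJ)/def2-SVP moves the barrier, counted from the minimum at the reactant end of the path, by 0.0 kcal/mol, which counts as about the same, both in electronic energy in the gas phase.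

The next question concerns a different name and a different basis set: what does M06-2X/def2-TZVP give? Here the computed result is a barrier in electronic energy above the minimum at the reactant end of the path at M06-2X/def2-TZVP//B3LYP-D3(BJ)/def2-SVP in the gas phase that comes to 75.6 kcal/mol. With it comes a reaction energy in electronic energy between the minima at the two ends of the path at M06-2X/def2-TZVP//B3LYP-D3(BJ)/def2-SVP in the gas phase that comes to 5.6 kcal/mol. Set against B3LYP-D3(BJ)/def2-SVP, M06-2X/def2-TZVP//B3LYP-D3(BJ)/def2-SVP raises the barrier, counted from the minimum at the reactant end of the path, by 9.6 kcal/mol, both in electronic energy in the gas phase.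

That leaves ωB97M-V/def2-TZVP, so what are its two numbers, and what is its shift? The single points on the optimised structures yield a barrier in electronic energy above the minimum at the reactant end of the path at ωB97M-V/def2-TZVP//B3LYP-D3(BJ)/def2-SVP in the gas phase that comes to 77.4 kcal/mol. The ends of the path are separated by a reaction energy in electronic energy between the minima at the two ends of the path at ωB97M-V/def2-TZVP//B3LYP-D3(BJ)/def2-SVP in the gas phase that comes to 6.8 kcal/mol. Set against B3LYP-D3(BJ)/def2-SVP, ωB97M-V/def2-TZVP//B3LYP-D3(BJ)/def2-SVP raises the barrier, counted from the minimum at the reactant end of the path, by 11.4 kcal/mol, both in electronic energy in the gas phase.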